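Take the step `COC[N+:8]([BH3-:7])=[CH2:1]>>COC[N:8]([BH2:7])[CH3:1]` and start with the neighbours of the reacting atoms. N8 carries the methoxymethyl group, a single bond to B7 and a double bond to C1, and the drawing gives it a formal plus charge. B7 bears three hydrogens, H7 among them, and a formal minus charge. C1 is a methylene end with two hydrogens. As drawn, from left to right, this step is a hydride shift from boron to carbon in the Lewis adduct of a borane and an imine. The step starts from the Lewis adduct of the borane and the imine, and the B-N bond stays; the saddle point and the path are computed here for that adduct alone, in the gas phase. Which bonds change, then? The B7-H7 bond breaks and the H7-C1 bond forms, between two atoms that both stand on N8. The C1-N8 bond drops to a single bond. What is new in the product? C1 is now a methyl group, B7 bears two hydrogens, and neither N8 nor B7 has a formal charge. Counted from the reactant at its lowest located minimum: electronic energies, gas phase, geometries from B3LYP-D3(BJ)/def2-SVP throughout. -0.8 kcal/mol: by so much this step's barrier moves from M06-2X/def2-TZVP, 29.1 kcal/mol, to ωB97M-V/def2-TZVP, 28.3 kcal/mol. In its class the 108 steps computed alike have a median move of -0.5 kcal/mol; between -0.9 kcal/mol and +0.3 kcal/mol fall eight of ten moves: this step lies inside that span. In the median the class hardly moves, by -0.5 kcal/mol: what matters is the allowance; the ωB97M-V/def2-TZVP barrier of a next step computed alike is estimated from its M06-2X/def2-TZVP barrier by adding the class's median, and 0.8 kcal/mol is the allowance: for eight of ten or more of the counted steps the allowance was enough. If nothing is added, this step's barrier at M06-2X/def2-TZVP is 0.8 kcal/mol off the one at ωB97M-V/def2-TZVP; once the median is added the distance is 0.3 kcal/mol (the sum: 28.6 kcal/mol): within the allowance. This step belongs to the 108 steps counted.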